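Which bonds have to be made and broken in `COC(=O)[C:1](/[CH:9]=[N:2]/c1cccc(F)c1)=[N+:7]=[N-:6]>>COC(=O)[c:1]1[cH:9][n:2](-c2cccc(F)c2)[n:6][n:7]1`, and what does the calculation say about the step?

The step drawn here, read from left to right, is a ring closure of an alpha-diazoimine to a 1,2,3-triazole.

The bond that has to be made is N2-N6, between the imine nitrogen and the terminal nitrogen of the diazo group, and no bond is drawn as broken. N2-C9 and C1-N7 drop to single bonds in the same step, and C9-C1 gains double-bond character.

On the left stands one open-chain molecule, `COC(=O)[C:1](/[CH:9]=[N:2]/c1cccc(F)c1)=[N+:7]=[N-:6]`, whose one ring is the benzene ring of its aryl group. C1 is the diazo carbon, and it carries the methyl ester group. The diazo group runs from C1 through N7, with a formal positive charge, out to N6, with a formal negative charge. C9 carries one hydrogen. N2 carries a meta-fluorophenyl group.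

On the right stands one molecule as well, `COC(=O)[c:1]1[cH:9][n:2](-c2cccc(F)c2)[n:6][n:7]1`, a neutral triazole with no formal charges. The new bond closes its five-membered ring, which holds C1, C9, N2, N6 and N7. N6 and N7 carry no substituent on this side. The aryl group on N2 and the ester group on C1 now stand on ring atoms, with C9 between them.

Geometries, harmonic frequencies and energies are all computed at B3LYP-D3(BJ)/def2-SVP in the gas phase; in this class one molecule becomes another; each reaction energy is the difference between the reactant and the product, each at its lowest located minimum: what the product side has, less what the reactant side has; each species counts as an ideal gas at 1 atm, 298.15 K.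

This step has an electronic reaction energy of -13.2 kcal/mol; in free energy it stands at -10.4 kcal/mol: a correction of +2.8 kcal/mol.

The number of molecules stays the same, so translation and nearly all rotation carry over: the entropy term alone comes to +1.7 kcal/mol; the rest of the correction, +1.1 kcal/mol, is zero-point energy and thermal enthalpy.

Whatever the class, over 14,077 computed steps in which one molecule becomes another, the largest with 26 non-hydrogen atoms, the corrections have their median at 0.0 kcal/mol; -1.7 kcal/mol to +2.8 kcal/mol holds four in five; for any such step of a class not counted here the electronic reaction energy stands as the estimate; margin 2.8 kcal/mol.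

Within the class, over 92 counted steps, the correction has its median at +3.1 kcal/mol; +2.3 kcal/mol to +3.7 kcal/mol holds four of five; this step lies inside that range.

On a further step of the class the estimate of the reaction energy in free energy is its electronic reaction energy plus 3.1 kcal/mol, give or take 0.8 kcal/mol, that range's farthest reach from its median; what the margin covers is the correction's spread, not the error of a reaction energy.

On this step the coarser rule adds nothing: -13.2 kcal/mol against -10.4 kcal/mol computed, 2.8 kcal/mol apart, inside the coarser rule's margin of 2.8 kcal/mol.

Worked with the class's median, -13.2 kcal/mol plus 3.1 kcal/mol comes to -10.1 kcal/mol, 0.3 kcal/mol from the computed -10.4 kcal/mol, inside the class's margin of 0.8 kcal/mol; here the class's rule comes nearer.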